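What the forecaster could see was the drawn reactant `[H]/N=[C:4](/C)[O:7]/[C:3](O)=[NH+:6]\[CH2-:1]`, the drawn product `[H]/N=[C:4](/C)[CH2:1][NH:6][C:3](O)=[O:7]`, the list of bonds that change, and the method to be used. What stayed hidden was every energy, every distance and every bond order of the calculation.

The drawings already say a good deal. C1 is a methylene carbon with a formal negative charge, and its neighbour N6 carries the formal positive charge. N6 is joined to C3, which bears a hydroxyl group and the oxygen O7. O7 in turn is joined to C4, a carbon that also carries a methyl group and a double bond to an imine nitrogen. In the step C1-C4 forms and C4-O7 breaks, so the imine carbon moves from oxygen to carbon. The product is drawn with no formal charges and with the C3-N6 double bond dropped to a single bond, and O7 is drawn there as a carbonyl oxygen on C3. The reacting atoms C1, N6, C3, O7 and C4 make a ring of five at the transition state.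

From these drawings the forecaster reasoned that the charged carbon would attack the imine carbon while the bond to oxygen gives way. The forecaster thought that a reactant with separated charges should sit high in energy in the gas phase. It reasoned that a neutral product with a new carbon-carbon bond and a carbonyl group should make the step strongly exothermic. The forecaster concluded that the transition state should therefore look like the reactant, and that the new bond would still be long and the breaking bond only a little stretched. The forecaster judged the carbanion to be a very strong nucleophile and the imine carbon to be reasonably electrophilic. It reasoned that the departing oxygen would end up in a well-stabilised fragment, so the barrier was expected to be low. The methyl group was thought to push the barrier up slightly.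

Now the geometry of the saddle point. The calculation gives a single imaginary frequency of 298i cm-1, and the path runs in one stage. For the new bond it gives C1-C4 at 2.65 Å at the transition state, against C1-C4 at 1.53 Å at the product end of the path. On that distance: the blind forecast of 2.20 Å for C1-C4 at the transition state is 0.45 Å shorter than the calculated value. The bond to oxygen starts with C4-O7 at 1.39 Å at the reactant end of the path, and the calculation puts C4-O7 at 1.50 Å at the transition state. On that distance: the forecast of 1.60 Å for C4-O7 is 0.10 Å longer than the calculated value and counts as a hit.

The next question is how far the bonding itself has changed at that point. A word on terms: by bond order is meant the Wiberg bond order in the IAO basis, by charge the IAO charge, at B3LYP-D3(BJ)/def2-SVP. The calculation finds a C1-C4 bond order of 0.15 at the transition state and a C4-O7 bond order of 0.78. Expressed as progress, on average the two forming and breaking bonds stand at 18% of their change in bond order. On the position of the saddle point along the path: the blind forecast that the transition state would be early holds: this is an early transition state.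

What remains is the height of the climb. The convention for energies comes with it: barriers are counted from the minimum at the reactant end of the path; unless something else is named they are given in electronic energy, in the gas phase, at M06-2X/def2-TZVP//B3LYP-D3(BJ)/def2-SVP. The calculation gives a reaction energy of -76.1 kcal/mol in electronic energy between the minima at the two ends of the path at M06-2X/def2-TZVP//B3LYP-D3(BJ)/def2-SVP in the gas phase. For the climb itself it gives a barrier in electronic energy above the minimum at the reactant end of the path at M06-2X/def2-TZVP//B3LYP-D3(BJ)/def2-SVP in the gas phase that comes to 11.3 kcal/mol. On that height: the blind forecast of 12.0 kcal/mol for the barrier in electronic energy above the minimum at the reactant end of the path at M06-2X/def2-TZVP//B3LYP-D3(BJ)/def2-SVP in the gas phase lies 0.7 kcal/mol over the calculated value and counts as a hit.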